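How high is the barrier here? That was your question, and the answer starts with the drawing. `N#Cc1ccc2[nH]cc(C[CH2:1][C@@H:8]3[N:7]([CH3:3])[CH2:6][CH2:4][C@H:5]([CH2:2]c4ccccc4)[CH2:9]3)c2c1` Read the saturated ring first: N7-C6-C4-C5-C9-C8, with C8 bonded back to N7 to close the loop. The step is a piperidine ring leaving its chair. The ring holds the whole motion; its atoms are the ones that fold, and the groups ride along on them. A neural network potential, OrbMol v2, did the calculation. Now look at what the ring carries. N7 bears the methyl C3. C5 bears a benzyl group through C2, with the phenyl ring hanging off that carbon. C8 bears the indole arm: C1 begins a chain of methylene groups that ends at an indole, and the benzene half of that indole holds a nitrile. C4, C6 and C9 carry hydrogens alone, and they are the free corners of the ring. The drawing leaves the rest open. How do these arms stand on the ring at the start? What shape does the ring reach on leaving its chair? How far does it pucker along the way, and what does N7 do at the top of the climb? C2 on C5 is equatorial, C1 on C8 is equatorial and C3 on N7 is equatorial in the starting chair. From the chair the ring goes over to a twist-boat. The ring's puckering amplitude is 0.58 Å in the chair, 0.57 Å at the saddle point and 0.76 Å in the twist-boat. The angle sum at N7 reads 344° at the saddle point, against about 330° in the chair and about 335° in the twist-boat. Now for your number. The measure is electronic energy in the gas phase, the zero the start, unless said otherwise. The path crosses a saddle point 11.3 kcal/mol above the start in electronic energy, a climb worth 11.0 kcal/mol in free energy of activation (Grimme, 298 K). Only one starting conformer was followed. The second minimum sits 5.6 kcal/mol above the first in electronic energy. Counted in free energy, end minus start is 5.5 kcal/mol. The potential copies ωB97M-V/def2-TZVPD. Sitting in the twist-boat, the ring faces a return barrier of 5.7 kcal/mol in electronic energy. This is the first leg of a ring inversion; the way on to the other chair was not computed.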